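Bonds to make and break in `C[C:7](=O)[O:9]/[CH:4]=[N:1]/C1CCCC1>>C[C:7](=O)[N:1](C1CCCC1)[CH:4]=[O:9]`: N1-C7 is the new bond, and O9-C7 is the one lost. As drawn, from left to right, this step is a Mumm rearrangement.

On the left stands a molecule whose reacting part is an open chain. C7 is an acetyl carbon: it bears a methyl group and a doubly bonded oxygen, and its third partner is O9. O9 is bonded in turn to C4, a carbon with one hydrogen, and C4 is doubly bonded to N1. N1 has the cyclopentyl ring as its other substituent, attached through a ring carbon. C7 and N1 are joined on this side only through O9 and C4, a chain of four atoms.

On the right stands an imide. N1 carries three carbon substituents: the cyclopentyl ring, the acetyl group on C7, and the formyl group made up of C4, its hydrogen and O9. C7 passes from O9 to N1, taking its methyl group and its oxygen along. C4-O9 rises to a double bond, and C4-N1 drops to a single bond. Both sides contain the same atoms, so the two molecules are isomers, and neither carries a formal charge.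

A reaction energy is the difference between the reactant and the product, each at its lowest located minimum; both levels are run on one set of geometries, from B3LYP-D3(BJ)/def2-SVP; all energies are electronic energies in the gas phase. This step's reaction energy reads -13.6 kcal/mol at B3LYP/def2-SVP and -17.1 kcal/mol at B3LYP-D3(BJ)/def2-SVP; the shift is -3.5 kcal/mol. Over 147 counted steps of this class, the median shift is -2.5 kcal/mol, with eight of ten between -3.3 kcal/mol and -1.1 kcal/mol; among those counted, this step lies under that span. Given a further step of the class, take 2.5 kcal/mol off the value at B3LYP/def2-SVP, and the result estimates that step's reaction energy at B3LYP-D3(BJ)/def2-SVP, give or take 1.4 kcal/mol (how far that span reaches from its median); what the margin covers is the shift's spread among the counted steps, not the error of either level. Applied to this step, the rule turns -13.6 kcal/mol into -16.1 kcal/mol (less 2.5 kcal/mol); at B3LYP-D3(BJ)/def2-SVP the calculation gives -17.1 kcal/mol, 1.0 kcal/mol away, inside the margin; since the margin is the span's longer side, a step beyond the end nearer the median can still lie inside it.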